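`COC(=O)[C:6](S(C)(=O)=O)=[N+:8]=[N-:4].c1coc(C[C:7]#[CH:9])n1`

Two new bonds have to be made, C6-C7 and N4-C9, in `COC(=O)[C:6](S(C)(=O)=O)=[N+:8]=[N-:4].c1coc(C[C:7]#[CH:9])n1>>COC(=O)[C@@:6]1(S(C)(=O)=O)[N:8]=[N:4][CH:9]=[C:7]1Cc1ncco1`. The step drawn here, read from left to right, is a 1,3-dipolar cycloaddition of a diazo compound to an alkyne.

The structures show how the atoms meet. The diazo carbon C6 carries the ester group and the methylsulfonyl group, and the chain runs on from it through N8 to the terminal nitrogen N4. In the other molecule, C9 is the alkyne carbon that bears hydrogen, while C7 carries a methylene group linking it to a five-membered ring of oxygen, nitrogen and carbon atoms. The two ends of the chain, C6 and N4, reach for the two alkyne carbons: C6 binds C7, and N4 binds C9. No atom pair comes apart in the drawing. Instead, C6-N8 drops to a single bond, and C7 and C9 stand joined by a double bond in the product. The ring of the product holds five atoms, C6, N8, N4, C9 and C7.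

At the saddle point of this step, the reacting atoms form a ring of five atoms. That saddle point and the minima on both sides were optimised at B3LYP-D3(BJ)/def2-SVP, in gas phase. The other two levels, B3LYP/def2-SVP and ωB97X-D/6-311+G(d,p), are single points on those geometries. How far does the barrier of this one saddle point differ from level to level? What does the dispersion term do to it? And what becomes of the reaction energy? Energies are given in electronic energy at B3LYP-D3(BJ)/def2-SVP in the gas phase, unless something else is named, and a barrier is counted from the separated molecules.

As computed, at B3LYP-D3(BJ)/def2-SVP, in electronic energy, the D3(BJ) dispersion term lowers the barrier, counted from the separated molecules, by 12.7 kcal/mol. The next change replaces both functional and basis set. In the calculation, set against B3LYP-D3(BJ)/def2-SVP, ωB97X-D/6-311+G(d,p)//B3LYP-D3(BJ)/def2-SVP raises the barrier, counted from the separated molecules, by 8.0 kcal/mol, both in electronic energy in the gas phase. Now the barriers themselves, in the same order of levels. For this saddle point, the barrier in electronic energy above the separated molecules in the gas phase, always with the saddle point and the minima on both sides as optimised at B3LYP-D3(BJ)/def2-SVP, comes to 13.9 kcal/mol at B3LYP-D3(BJ)/def2-SVP, 26.7 kcal/mol at B3LYP/def2-SVP and 21.9 kcal/mol at ωB97X-D/6-311+G(d,p).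

The reaction energies remain, again in that order of levels. The calculation assigns the drawn step a -54.1 kcal/mol reaction energy in electronic energy between the separate, relaxed molecules of the two sides at B3LYP-D3(BJ)/def2-SVP in the gas phase. Next comes a -43.4 kcal/mol reaction energy in electronic energy between the separate, relaxed molecules of the two sides at B3LYP/def2-SVP//B3LYP-D3(BJ)/def2-SVP in the gas phase. The third value is a -51.8 kcal/mol reaction energy in electronic energy between the separate, relaxed molecules of the two sides at ωB97X-D/6-311+G(d,p)//B3LYP-D3(BJ)/def2-SVP in the gas phase.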